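`[H]/[N:3]=[CH:8]\[C:2](C)(C)[C:9](C)=O`

Four atoms carry the change in this step, and what sits on each can be read off the drawing. N3 bears one hydrogen and is joined by a double bond to C8, which bears one hydrogen of its own. C8 is bonded to C2, a quaternary carbon that holds two methyl groups and the carbonyl carbon C9. C9 bears a methyl group and a doubly bonded oxygen, so an acetyl group stands on C2. The reactant is therefore an imine and a ketone in one molecule, with C2 between the imine carbon C8 and the carbonyl carbon C9. The step as drawn is `[H]/[N:3]=[CH:8]\[C:2](C)(C)[C:9](C)=O>>C[C:9](=O)[NH:3][CH:8]=[C:2](C)C`. What is called its class here: steps of two public data sets, computed anew, whose bonds form, break and change in order between the same elements and in the same pattern as this one's. Both structures are neutral and contain the same atoms, so the step is an isomerisation of a single molecule. Neither structure as drawn contains a ring. The acetyl group changes its place in this step: it is taken from C2 and delivered to N3. The C9-C2 bond breaks and the N3-C9 bond forms. C2-C8 rises to a double bond, and N3-C8 drops to a single bond. The reacting atoms N3, C8, C2 and C9 form a ring of four atoms at the saddle point. No hydrogen changes its atom. What is new in the product is an amide linkage at N3, which bears the acetyl group and its hydrogen, and a carbon-carbon double bond that ends at C2 with two methyl groups and at C8 with a hydrogen. Counted from the minimum at the reactant end of the path: electronic energies, gas phase, geometries from B3LYP-D3(BJ)/def2-SVP throughout. From B3LYP/def2-SVP to B3LYP-D3(BJ)/def2-SVP this step's barrier goes from 59.3 kcal/mol to 59.3 kcal/mol: by 0.0 kcal/mol. Its class, 282 steps computed alike, has a median of -0.1 kcal/mol for that change, with eight of ten from -0.8 kcal/mol to +0.5 kcal/mol: this step lies inside that span. Between B3LYP/def2-SVP and B3LYP-D3(BJ)/def2-SVP the class's median move is small, -0.1 kcal/mol: on a next step of this class computed alike it is the allowance that counts: 0.7 kcal/mol around the barrier at B3LYP/def2-SVP with the median added, as in eight of ten or more of these steps. On this step itself 59.3 kcal/mol with the median added gives 59.2 kcal/mol, 0.1 kcal/mol from the 59.3 kcal/mol at B3LYP-D3(BJ)/def2-SVP: within that allowance; with nothing added the two barriers lie 0.0 kcal/mol apart; this step is one of the 282 steps counted.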